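What does the acetyl group do in `C[C:5](=O)[O:1]/[CH:9]=[N:2]/C1OCCO1>>C[C:5](=O)[N:2](C1OCCO1)[CH:9]=[O:1]`, and how high is the barrier it has to cross?

Let us begin with someone who sees only these structures. The forecaster thought that the acetyl group would migrate from the oxygen to the nitrogen within the one molecule.

The step drawn here, read from left to right, is a Mumm rearrangement.

Read the two sides slowly. On the left, C5 carries the methyl group and its carbonyl oxygen, and it is bonded to O1. O1 is bonded to C9, C9 is double-bonded to N2, and N2 carries the dioxolane ring. On the right, C5 is bonded to N2, and C9 carries O1 as the oxygen of a formyl group. So N2-C5 forms and O1-C5 breaks, while C9-O1 rises to a double bond and C9-N2 drops to a single bond.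

How would such a move run? The forecaster reasoned that the lone pair of N2 would attack C5 while O1-C5 gave way. It reasoned, mistakenly, that the electrons of the carbon-nitrogen double bond would shift onto O1, whereas in such a move they shift onto N2. It pictured C5 bound to both heteroatoms at once. The forecaster judged that C5 should be an electrophilic target beside a small methyl group. It judged that N2 should be a reasonably good nucleophile, though the dioxolanyl group might draw some density away. The forecaster expected the tight ring of the exchange to cost energy. It expected a further cost from turning the lone pair of N2 toward C5. The forecaster reasoned that the product should be the more stable side, so the transition state should not be late. It expected a central transition state from a concerted exchange of two bonds of similar strength. The forecaster expected N2-C5 to stay a little longer than O1-C5 there.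

Now the energy. Barriers are counted from the reactant at its lowest located minimum; unless something else is named they are given in electronic energy, in the gas phase, at ωB97M-V/def2-TZVP//B3LYP-D3(BJ)/def2-SVP. In the calculation, with the saddle point and the minima on both sides kept as optimised at B3LYP-D3(BJ)/def2-SVP, the barrier in electronic energy above the reactant at its lowest located minimum in the gas phase comes to 22.6 kcal/mol at B3LYP-D3(BJ)/def2-SVP, 23.0 kcal/mol at B3LYP-D3(BJ)/6-31G(d), 22.2 kcal/mol at B3LYP-D3(BJ)/def2-TZVP, 24.8 kcal/mol at ωB97X-D/def2-SVP and 24.4 kcal/mol at ωB97M-V/def2-TZVP. The blind forecast of 30.0 kcal/mol for the barrier in electronic energy above the reactant at its lowest located minimum at ωB97M-V/def2-TZVP//B3LYP-D3(BJ)/def2-SVP in the gas phase came out 5.6 kcal/mol too high.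

For the step as a whole, the calculation holds a reaction energy in electronic energy between the separate, relaxed molecules of the two sides at ωB97M-V/def2-TZVP//B3LYP-D3(BJ)/def2-SVP in the gas phase that comes to -11.9 kcal/mol. Turning to the medium, going from the gas phase to the SMD (solvation model based on density) continuum model of acetonitrile at B3LYP-D3(BJ)/def2-SVP, in electronic energy, moves the barrier, counted from the reactant at its lowest located minimum, by 0.5 kcal/mol, which counts as about the same.

Next, the geometry. Take the new bond, which has N2-C5 at 1.42 Å at the product end of the path and N2-C5 at 1.94 Å at the transition state. The forecast of 1.90 Å for N2-C5 came out 0.04 Å too short, which counts as a hit. Then comes the carbon-oxygen bond at C5, with O1-C5 at 1.40 Å at the reactant end of the path and O1-C5 at 1.79 Å at the transition state. The forecast of 1.80 Å for O1-C5 came out 0.01 Å too long, which counts as a hit.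

That leaves the look of the transition state. Here by bond order is meant the Wiberg bond order in the IAO basis, by charge the IAO charge, at B3LYP-D3(BJ)/def2-SVP. Around C5 the optimised structure has a bond order of 0.39 for N2-C5 at the transition state and a bond order of 0.46 for O1-C5. Around C9 stand a bond order of 1.35 for C9-O1 and a bond order of 1.56 for C9-N2. N2-C5 stands at 36% of its change in bond order, and O1-C5 stands at 52% of its change in bond order. On average the two forming and breaking bonds stand at 44% of their change in bond order, with a synchronicity of 0.83 at the transition state. The blind forecast that the transition state would be central holds: the saddle point is central.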